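Student: Which bonds have to be made and broken, atom by atom, in `COC(=O)O[C:8]1=[C:1](OC)[CH2:4][N:6]=[N:9][CH2:3]1>>COC(=O)O[C:8]([C:1](OC)=[CH2:4])=[CH2:3].[N:6]#[N:9]`?

Tutor: Two bonds have to break, C4-N6 and C3-N9; the bonds to be made are the double bonds C4-C1 and C8-C3 and the triple bond N9-N6. The step drawn here, read from left to right, is a retro-Diels-Alder loss of dinitrogen from a 3,6-dihydropyridazine to a diene.

Let us read the reactant slowly. Its ring has six members: going round, they are C8, C1, C4, N6, N9 and C3, and C3 closes back onto C8. The ring holds two double bonds, C1-C8 between two carbons and N9-N6 between the two nitrogens. C4 and C3 are methylene carbons, each with two hydrogens, and each is joined to one nitrogen: C4 to N6, C3 to N9.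

Now the substituents. C1 bears a methoxy group, attached through its oxygen. C8 bears a methyl carbonate group, attached through one of its oxygens. The two nitrogens carry nothing beyond their ring bonds.

Next, the changes, bond by bond. C4-N6 and C3-N9 break, and the two nitrogens leave the ring as dinitrogen, in which N9-N6 rises to a triple bond. On the carbon side, C4-C1 rises to a double bond, C8-C3 rises to a double bond, and C1-C8 drops to a single bond. The new organic product is an open-chain diene with C4 and C3 as its methylene ends, the methoxy group on C1 and the methyl carbonate group on C8.

Both barriers are electronic energies in the gas phase, counted from the reactant at its lowest located minimum, on geometries from B3LYP-D3(BJ)/def2-SVP. 11.5 kcal/mol at B3LYP-D3(BJ)/def2-SVP, 13.9 kcal/mol at ωB97M-V/def2-TZVP: this step's barrier moves by +2.4 kcal/mol between the two. In its class, 326 steps computed alike, the same change comes to +3.3 kcal/mol in the median and to between +2.5 kcal/mol and +4.4 kcal/mol in eight of ten: this step lies under the lower end of that span. Add the class's median to a barrier at B3LYP-D3(BJ)/def2-SVP: in eight of ten or more of these steps the sum lay within 1.1 kcal/mol of the barrier at ωB97M-V/def2-TZVP; on a next step of the class allow for as much. On this step itself 11.5 kcal/mol with the median added gives 14.8 kcal/mol, 0.9 kcal/mol from the 13.9 kcal/mol at ωB97M-V/def2-TZVP: within that allowance.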